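`C[C:3]1=[C:4](Br)[C:6](=O)[C:5](=[O:2])[N:8]1C`

Which bonds have to be made and broken among C3, C4, C5, C6, N8 and O2? You can answer that from the reaction itself: `C[C:3]1=[C:4](Br)[C:6](=O)[C:5](=[O:2])[N:8]1C>>C/[C:3]([C:4](Br)=[C:6]=O)=[N:8]\C.[C-:5]#[O+:2]`. The step drawn here, read from left to right, is a loss of carbon monoxide from a pyrrole-2,3-dione to an imidoylketene.

Start on the left and go round the reactant with me. You have a five-membered ring of four carbons and one nitrogen: N8, C3, C4, C6 and C5, closed by the bond from C5 back to N8. What does each ring atom carry? N8 bears a methyl group and has no hydrogen. C3 bears the second methyl group and is joined to C4 by the one carbon-carbon double bond of the ring. C4 bears the bromine. C6 and C5 are neighbouring carbonyl carbons: C6 holds an oxygen that has no label, and C5 holds O2.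

Which bonds break? Two of them: N8-C5 and C5-C6. These are the two ring bonds of C5, and O2 is the one atom that stays with it. How many bonds form between atoms that were apart? None: every other change lies in a bond that the reactant already has. On the right you now find two molecules. The small one is carbon monoxide, in which C5-O2 is a triple bond. In the open chain, N8-C3 rises to a double bond, C6-C4 rises to a double bond, and C4-C3 drops to a single bond. C6 now stands between C4 and its oxygen as the centre of the ketene, C4 bears the bromine, and C3 and N8 each bear a methyl group on the new imine unit.

On geometries from B3LYP-D3(BJ)/def2-SVP throughout: electronic energies in the gas phase, with barriers from the reactant at its lowest located minimum. The barrier of this step: 51.0 kcal/mol at B3LYP/def2-SVP; 50.7 kcal/mol at B3LYP-D3(BJ)/def2-SVP; the move, -0.3 kcal/mol. Over 84 steps of the class, computed alike, that change has a median of -0.5 kcal/mol; its middle eight tenths run from -1.0 kcal/mol to -0.1 kcal/mol: this step lies inside that span. The class's median move, -0.5 kcal/mol, is small: what counts on a next step of this class computed alike is the allowance: the barrier at B3LYP/def2-SVP with the median added came within 0.5 kcal/mol of the barrier at B3LYP-D3(BJ)/def2-SVP in eight of ten or more of these steps. For this step too the sum came within the allowance: 50.5 kcal/mol, 0.2 kcal/mol from its barrier at B3LYP-D3(BJ)/def2-SVP.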